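The forecaster could see the two structures, the bonds that change, the level and the medium, and it could see no number of the calculation. The step as drawn is `[CH:7]#[N+:4][NH-:3].C[C:6](C)=[CH:2]OC(F)(F)F>>C[C:6]1(C)[NH:3][N:4]=[CH:7][C@H:2]1OC(F)(F)F`. As drawn, from left to right, this step is a 1,3-dipolar cycloaddition of a nitrile imine to an alkene. Partner A is `[CH:7]#[N+:4][NH-:3]`, which bears N3, N4 and C7, and partner B is `C[C:6](C)=[CH:2]OC(F)(F)F`, which bears C2 and C6. In partner A, N4 stands between C7 and N3, and each of those two end atoms carries one hydrogen. N4 bears the formal positive charge and N3 the formal negative charge. In partner B, C2 and C6 share the double bond. C2 carries one hydrogen and the trifluoromethoxy group, and C6 carries two methyl groups. Two bonds form, C7-C2 and N3-C6, and they close a ring of five atoms: C2, C6, N3, N4 and C7. C2-C6 drops to a single bond, and the product keeps a double bond between N4 and C7.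

The forecaster reasoned that the trifluoromethyl group would blunt the donation of the oxygen on C2. To the forecaster the pairing of C7 with C2 was a polarity mismatch, since it thought C6 the nucleophilic end of the alkene. The forecaster reasoned that the two methyl groups on C6 would hold N3-C6 back, and that the methine carbon C2 would offer C7 an easier approach. The forecaster judged C7 the better orbital partner for C2, so it expected C7-C2 to be the more advanced bond. At the transition state C7-C2 should therefore be the shorter forming bond and N3-C6 the longer one. The forecaster pictured a central transition state. The forecaster reasoned that the trisubstituted alkene and the polarity mismatch would add to the barrier. The two methyl groups on C6 should add to it as well. The forecaster assumed that the complex of the two partners would have stabilization to give back on the way up.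

The calculation locates a saddle point with a single imaginary frequency of 429i cm-1. Along the path the bonds change in one stage. Of the stretching of the two forming bonds in the imaginary mode, C7-C2 makes up 68%, and of the stretching of the two forming bonds in the imaginary mode, N3-C6 makes up 32%. The geometry of that saddle point comes next. At C2 the optimised structure has a C7-C2 distance of 2.25 Å at the transition state. The forecast of 2.15 Å for C7-C2 is 0.10 Å shorter than the calculated value and counts as a hit. At C6 the same structure has an N3-C6 distance of 2.42 Å. The forecast of 2.45 Å for N3-C6 is 0.03 Å longer than the calculated value and counts as a hit. The closed ring has a C7-C2 distance of 1.51 Å at the product end of the path and an N3-C6 distance of 1.48 Å.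

By bond order is meant the Wiberg bond order in the IAO basis, by charge the IAO charge, at B3LYP-D3(BJ)/def2-SVP. The two new bonds stand with C7-C2 with a bond order of 0.28 at the transition state and N3-C6 with a bond order of 0.21. The bonds inside the partners stand with C7-N4 with a bond order of 2.10, C2-C6 with a bond order of 1.58 and N4-N3 with a bond order of 1.47. In terms of progress, C7-C2 has made 28% of its change in bond order, and N3-C6 has made 22% of its change in bond order. On average the two forming bonds stand at 25% of their change in bond order, and the saddle point has a synchronicity of 0.88 at the transition state. The blind forecast that the transition state would be central does not hold: this is an early transition state.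

Across the two partners, the gap from the HOMO of partner A to the LUMO of partner B at B3LYP-D3(BJ)/def2-SVP, 6.7 eV, is larger than the gap from the HOMO of partner B to the LUMO of partner A at B3LYP-D3(BJ)/def2-SVP, 6.1 eV. The energies of the step remain. The level is ωB97X-D/def2-TZVP//B3LYP-D3(BJ)/def2-SVP in the gas phase, the energies are given in electronic energy and a barrier is counted from the complex of the two partners, unless something else is named. Bending the two partners into their shapes at the saddle point carries a cost, and the electronic distortion energy of partner A at B3LYP-D3(BJ)/def2-SVP in the gas phase, 12.9 kcal/mol, is larger than that of partner B, 7.6 kcal/mol. Set against that cost stands an electronic interaction energy of -12.7 kcal/mol between the two distorted partners at the transition state at B3LYP-D3(BJ)/def2-SVP in the gas phase. The step as a whole has a reaction energy of -59.4 kcal/mol between the minima at the two ends of the path, in electronic energy at ωB97X-D/def2-TZVP//B3LYP-D3(BJ)/def2-SVP in the gas phase. One measure of the climb is a 7.9 kcal/mol barrier above the separated molecules, in electronic energy at B3LYP-D3(BJ)/def2-SVP in the gas phase. The other comes out as a 17.9 kcal/mol barrier above the complex of the two partners, in electronic energy at ωB97X-D/def2-TZVP//B3LYP-D3(BJ)/def2-SVP in the gas phase. The blind forecast of 15.0 kcal/mol for the barrier in electronic energy above the complex of the two partners at ωB97X-D/def2-TZVP//B3LYP-D3(BJ)/def2-SVP in the gas phase lies 2.9 kcal/mol under the calculated value.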